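In `C[C@H:2]1[C:5](=O)[CH:6]=[C:1]1C(F)(F)F>>C/[CH:2]=[C:1](\C(F)(F)F)[CH:6]=[C:5]=O`, the methyl group sits on C2 and the trifluoromethyl group on the neighbouring ring atom C1. C2 also carries one hydrogen and is the stereocentre of the molecule, the one saturated carbon of the ring. C1 is an alkene carbon, double-bonded to C6, and C6 bears a single hydrogen. C5 is the ketone carbon, lying between C6 and C2. The reactant is a four-membered ring ketone with one double bond in the ring.

In the reaction C5-C2 breaks, and the ring opens. C1-C2 rises to a double bond, C6-C1 drops to a single bond and C5-C6 rises to a double bond. The product is an open-chain ketene: C5 now has double bonds to C6 and to its oxygen, and no other neighbour. C2 has lost its stereocentre and is now an alkene carbon, and the new double bond at C1 is stereogenic, drawn in the (Z) form.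

Of this reaction's class 41 reactions are computed by us and summarised on a card (the numbers of one class's reactions, counted together); each is, as drawn, an electrocyclic ring opening of a cyclobutenone to a vinylketene; all of them start from a 4-methylcyclobutenone with a group at position 3; of each the card counts the path that forms the new stereogenic double bond in the (Z) form. A barrier counts from the minimum at the reactant end of the path; all energies are electronic, at ωB97M-V/def2-TZVP//B3LYP-D3(BJ)/def2-SVP in the gas phase. The card's barriers: median 27.9 kcal/mol; eight in ten from 27.0 kcal/mol to 31.3 kcal/mol. For a member left out, the estimate by the others' median lies 1.0 kcal/mol from its calculated barrier on the mean; it comes within two kcal/mol for 83% of the members. For this reaction the estimate, the median of the other members, is 27.9 kcal/mol. Computed for this reaction itself, the barrier is 28.2 kcal/mol. Held against the range that eight in ten of the card's barriers fill, this barrier lies inside it. By 0.3 kcal/mol the estimate is too low: a miss smaller than the card's mean error, 1.0 kcal/mol. At the saddle point, in eight of ten of the card's reactions C5-C2 measures between 2.08 Å and 2.12 Å; the card's estimate is 2.09 Å, the calculated length 2.09 Å.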